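`COC(=O)C[N:5]=[N+:4]=[N-:7].C[C:2](C)=[CH2:1]`

Notes to self, one step. Start with the ring in which the bonds change: N5, N4, N7, C2 and C1, five atoms, namely the three nitrogens of the azide chain and the two alkene carbons. Here is the reaction as drawn: `COC(=O)C[N:5]=[N+:4]=[N-:7].C[C:2](C)=[CH2:1]>>COC(=O)C[N:5]1[N:4]=[N:7][C:2](C)(C)[CH2:1]1`. As drawn, from left to right, this step is a 1,3-dipolar cycloaddition of an azide to an alkene.

Read the left side. The azide is a chain of three nitrogens. N5 carries the methylene group that leads to the ester group, N4 sits in the middle with the formal plus charge, and N7 is the open end with the formal minus charge. The alkene has a methylene end, C1, and C2 carries the two methyl groups.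

Now the right side. N5 is bonded to C1, N7 is bonded to C2, and C1 is bonded to C2, so a ring of five atoms closes, and the formal charges are gone. The ring holds three nitrogens and two carbons. The ester arm stays on N5 and both methyl groups stay on C2. Two bonds form, then: N5-C1 and N7-C2. N5-N4 drops to a single bond, and C1-C2 drops to a single bond. N4-N7 is drawn double on both sides.

The open matters are the height of the climb and the place of the transition state on the path. Energies and bond orders come in next. Unless something else is named, barriers are counted from the complex of the two partners and given in electronic energy, in the gas phase, at B3LYP-D3(BJ)/def2-SVP. Bond orders are Wiberg bond orders in the IAO basis.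

Take the atom pairs N5 with C1 and N7 with C2. What lengths and bond orders do they show on the climb? 26% into the stretch of the path in which the bonds change, the electronic energy at B3LYP-D3(BJ)/def2-SVP in the gas phase stands at 19.2 kcal/mol above the complex of the two partners; N5-C1 is 2.31 Å long (bond order 0.18), N7-C2 is 2.34 Å long (0.17).

Where does the transition state lie? The transition state is reached at 41% of the stretch of the path in which the bonds change. And how does it stand by the amount of bond change? Judged by how far the bond changes have come at the transition state, 33% on average (under 40% early, over 60% late), the transition state is early; the per cent of the stretch says where it lies on the way, which is another measure. Along the path the bonds change in one stage.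

How high is the transition state? The calculation finds a barrier that comes to 21.1 kcal/mol above the complex of the two partners, in electronic energy at B3LYP-D3(BJ)/def2-SVP in the gas phase. Beside it stands a barrier that comes to 25.5 kcal/mol above the complex of the two partners, in electronic energy at ωB97M-V/def2-TZVP//B3LYP-D3(BJ)/def2-SVP in the gas phase.

What lengths and bond orders do N5-C1 and N7-C2 show on the other side of the transition state? 97% into the stretch of the path in which the bonds change, the electronic energy at B3LYP-D3(BJ)/def2-SVP in the gas phase stands at 14.0 kcal/mol below the complex of the two partners; N5-C1 is 1.58 Å long (bond order 0.92), N7-C2 is 1.61 Å long (0.89). The point at 97% of that stretch is not the path's end: its energy stands 9.2 kcal/mol above the minimum at the product end of the path. The calculation gives a reaction energy of -23.2 kcal/mol between the minima at the two ends of the path, in electronic energy at B3LYP-D3(BJ)/def2-SVP in the gas phase.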